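`COC(=O)[C:4]#[N+:1][S-:6].C[C:7]1=[CH:5]C1`

Take C4-C5 and S6-C7, the two bonds you have to make in `COC(=O)[C:4]#[N+:1][S-:6].C[C:7]1=[CH:5]C1>>COC(=O)[C:4]1=[N:1][S:6][C@@:7]2(C)C[C@@H:5]12`. As drawn, from left to right, this step is a 1,3-dipolar cycloaddition of a nitrile sulfide to an alkene. What do you have on the left? Two molecules. The nitrile sulfide `COC(=O)[C:4]#[N+:1][S-:6]` is a chain of three atoms, C4, N1 and S6, with a triple bond C4-N1, a formal plus charge on N1 and a formal minus charge on S6. The alkene `C[C:7]1=[CH:5]C1` is a three-membered carbon ring with one double bond in it, and that double bond is C5-C7. What sits at the new bonds? In C4-C5, C4 carries a methyl ester group and C5 a hydrogen; in S6-C7, C7 carries a methyl group. And what has to break? No bond is lost outright. C5-C7 drops to a single bond, and C4-N1, drawn triple on the left, is drawn double on the right. The formal charges on N1 and S6 are absent from the right side too. What do you have there? One molecule, `COC(=O)[C:4]1=[N:1][S:6][C@@:7]2(C)C[C@@H:5]12`. It has a five-membered ring of three carbons, a nitrogen and a sulfur, fused to a three-membered ring. C5 and C7 are the two atoms the rings share, and each is drawn as a stereocentre. Each reaction energy is the difference between the separate, relaxed molecules of the two sides: what the product side has, less what the reactant side has; a single level serves throughout, B3LYP-D3(BJ)/def2-SVP in the gas phase, for geometries and harmonic frequencies too; in this class two molecules become one. For this step the calculation gives a reaction energy of -74.3 kcal/mol in electronic energy and of -70.0 kcal/mol with zero-point energy: its correction is +4.3 kcal/mol. Zero-point energy is what vibrations hold even at absolute zero; where two molecules join, part of their translation and rotation turns into new vibrations, which add to the product side's zero-point energy. Across all classes, over 22,029 computed steps in which two molecules become one (none larger than 28 non-hydrogen atoms), around a median of +4.5 kcal/mol, four in five of the corrections lie from +3.4 kcal/mol to +5.6 kcal/mol; for a step whose class is not counted, that gives: electronic reaction energy plus 4.5 kcal/mol, margin 1.1 kcal/mol. That count is mostly of cycloadditions, though, and a whole class of any kind can lie outside its margin. In this class by itself 792 steps are counted: a median correction of +3.8 kcal/mol, with four in five from +3.3 kcal/mol to +4.6 kcal/mol; this step lies inside that range. To estimate the reaction energy with zero-point energy of a further step of this class, add 3.8 kcal/mol to its electronic reaction energy and allow 0.8 kcal/mol, that range's farthest reach from its median; the two margins come from how far the corrections scatter; the error of the level itself is in neither. For this step the coarser estimate is -69.8 kcal/mol, the computed value -70.0 kcal/mol: 0.2 kcal/mol away, inside the coarser rule's margin of 1.1 kcal/mol. Worked with the class's median, -74.3 kcal/mol plus 3.8 kcal/mol comes to -70.5 kcal/mol, 0.5 kcal/mol from the computed -70.0 kcal/mol, inside the class's margin of 0.8 kcal/mol; on this step the rule by the count of molecules is the closer of the two. On the same geometries the more reliable ωB97M-V/def2-TZVP gives this step an electronic reaction energy of -84.0 kcal/mol.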